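`Clc1ccc(Oc2cncc3sc([C:4](C4CC4)=[O:8])cc23)cc1.[MnH:6]<-1<-2(<-[C-]#[O+])(<-[C-]#[O+])<-[P:1](C)(CC[NH:5]2CC[P:7]1(C)C)C`

Look at the ketone first. Its carbonyl carbon C4 is bonded to O8, to a cyclopropyl group and to a thiophene ring, next to the ring sulfur. That thiophene ring is fused to a pyridine ring, and the pyridine ring bears a chlorophenoxy group. Here is the whole step.

`Clc1ccc(Oc2cncc3sc([C:4](C4CC4)=[O:8])cc23)cc1.[MnH:6]<-1<-2(<-[C-]#[O+])(<-[C-]#[O+])<-[P:1](C)(CC[NH:5]2CC[P:7]1(C)C)C>>[Mn+:6]<-1<-2(<-[C-]#[O+])(<-[C-]#[O+])<-[P:1](C)(C)CC[NH:5]1CC[P:7]2(C)C.Clc1ccc(Oc2cncc3sc([C@@H:4](C4CC4)[O-:8])cc23)cc1`

Both geometries and energies are those of the neural network potential OrbMol v2. Turn to the metal partner. What sits on the metal? In the starting complex Mn6 carries two carbon monoxide ligands and an amine pincer with two dimethylphosphino arms. Each arm runs from N5 through an ethylene bridge to its phosphorus, P1 or P7. Besides these, Mn6 carries H6, and N5 carries H5. What do the marks around Mn6 stand for? An arrow in the drawing is a bond whose two electrons come from the ligand. Which atoms move? As drawn, C4-H6 forms, and Mn6-H6 breaks. As drawn, the step is a hydride transfer from manganese to a carbonyl carbon, which gives an ion pair. At the end of the drawing C4 is a stereocentre bearing the former H6, O8, the cyclopropyl group and the thiophene ring, with charges written on O8 and Mn6.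

Now to what the drawing leaves open. Do the partners start apart? The two drawn molecules form a single complex at the start. What becomes of H5? H5 stays on N5, and at the end it holds O8 in an ion pair, and its own move was not followed. Does H6 part from the metal for good? The drawing leaves it out, but at the end H6 is still held by Mn6 as well. Which spin state applies? All three points were computed with paired spins, as a singlet.

Next comes the shape. What can you read in the first minimum and in the second minimum? No bond lengths are given for the start and the end, as too few were checked. Then go to the transition state, and begin with H6 between its partners. At the saddle point Mn6-H6 reads 1.73 Å, and C4-H6 measures 1.68 Å in the transition structure. The angle Mn6-H6-C4 is 149° at the saddle. Is O8 in reach of H5 yet? O8···H5 is 1.77 Å in the transition structure, and N5-H5 reads 1.03 Å at the transition state. O8-C4 reads 1.25 Å at the transition state. How does the pincer hold the metal? At the transition state Mn6-N5 stands at 2.14 Å. Mn6-P1 stands at 2.24 Å at the saddle point, and at the transition state Mn6-P7 measures 2.28 Å.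

Last, the energies. OrbMol v2 was fitted to ωB97M-V/def2-TZVPD, and a small network trained at that level on similar steps corrected its electronic energies. Zero-point energy is not part of the electronic energies, and a hydrogen moves in this step. The measure is gas-phase electronic energy, from the starting minimum. The step takes a climb of 7.1 kcal/mol to the saddle point. One arrangement and conformer of the partners was followed, and a lower one may exist. Where does it end? The end lies at 0.6 kcal/mol against the start, which counts as level. Only this one step of the cycle was calculated.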